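The question is which bonds change in `C[c:4]1[c:5](N)[cH:8][nH][c:7]1O>>C[C:4]1=[C:5](N)[CH:8]2N[C:7]12O`, what is new in the product and how high the barrier stands. C7 bears a hydroxy group and C8 a hydrogen; C4, next to C7, bears a methyl group, and C5, next to C8, bears an amino group. A class here gathers steps in which the same bonds change; in this step a carbon-carbon bond forms, an aromatic carbon-carbon bond becomes a double bond, two aromatic carbon-carbon bonds become single bonds and two aromatic carbon-nitrogen bonds become single bonds; its fellow members are steps that start from one molecule, from two public data sets, recomputed here. The class takes in which changing bonds share an atom and leaves out all else in a structure; in size the members go up to 9 non-hydrogen atoms. The reactant is a substituted pyrrole, a single five-membered ring in the sequence C4, C5, C8, ring nitrogen, C7, with a hydrogen on the nitrogen. C7 and C8 are the two carbons bonded to that nitrogen, and in the reactant no bond joins them. Written with localised bonds, the ring has its double bonds at C7-C4 and C5-C8 and a single bond at C5-C4. C7-C8 forms across the ring. C7-C4 drops to a single bond, C5-C8 drops to a single bond, and C5-C4 rises to a double bond. No atom leaves, so the product is an isomer of the reactant. The product has two rings sharing C7-C8: a four-membered carbon ring of C4, C5, C8 and C7, and a three-membered ring of C7, C8 and the nitrogen. C7, bonded to C4, C8, the nitrogen and the hydroxy oxygen, and C8, bonded to C5, C7, the nitrogen and a hydrogen, are now saturated. The double bond of the four-membered ring has C4 with its methyl group at one end and C5 with its amino group at the other. Measured from the minimum at the reactant end of the path, the two barriers share one level, B3LYP-D3(BJ)/def2-SVP, which also gave geometries and harmonic frequencies; the gas counts as ideal, 1 atm, 298.15 K; in this class one molecule passes through the saddle point. To the electronic barrier are added the changes in zero-point energy and thermal enthalpy and the entropy term, which is minus the temperature times the change in entropy. This step has an electronic barrier of 84.5 kcal/mol; in free energy it stands at 82.9 kcal/mol: a correction of -1.6 kcal/mol. 58 steps of the class are counted: their median correction is -1.8 kcal/mol, and four of five run from -2.8 kcal/mol to -0.9 kcal/mol; this step's correction lies inside that range. To estimate a further step of this class, take 1.8 kcal/mol off its electronic barrier and expect to be within 1.0 kcal/mol, as for at least four in five counted steps. Tried on this step: 84.5 kcal/mol with 1.8 kcal/mol taken off comes to 82.7 kcal/mol; the calculation gives 82.9 kcal/mol: 0.2 kcal/mol off, inside the margin.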